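`CC(=O)O[C:7]1=[CH:8][C@H:3](C)[O:6]1`

A: The bonds in question are O6-C3, O6-C7, C8-C3 and C7-C8, and the step is this: `CC(=O)O[C:7]1=[CH:8][C@H:3](C)[O:6]1>>CC(=O)O[C:7](/[CH:8]=[CH:3]/C)=[O:6]`.
B: Take them one at a time. What happens to each?
A: O6-C3 breaks. O6-C7 rises to a double bond. C8-C3 rises to a double bond. C7-C8 drops to a single bond.
B: And the ring?
A: The reactant holds a ring of four atoms, and the product is an open chain. C3 carries the methyl group in both drawings, and C7 carries the acetate oxygen in both. The double bond in the chain is drawn trans, and the stereocentre of the reactant is gone.
A: The step drawn here, read from left to right, is a four-electron ring opening of a 2H-oxete.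
B: Then I have four questions. How high is the saddle point? How far does that number move from one kind of energy to the next? From where is it counted? Where does the step end up?
A: Start with the convention: energies are given in electronic energy at ωB97M-V/def2-TZVP//B3LYP-D3(BJ)/def2-SVP in the gas phase, unless something else is named, and a barrier is counted from the reactant at its lowest located minimum. The step faces a 21.8 kcal/mol barrier in electronic energy above the reactant at its lowest located minimum at ωB97M-V/def2-TZVP//B3LYP-D3(BJ)/def2-SVP in the gas phase.
B: That is the bare electronic number. What comes next on the ladder?
A: Zero-point energy is the vibrational energy that a molecule retains even in its lowest vibrational state.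
B: Then place the barrier with that term.
A: The calculation finds a 19.8 kcal/mol barrier in electronic energy with zero-point energy above the reactant at its lowest located minimum at ωB97M-V/def2-TZVP//B3LYP-D3(BJ)/def2-SVP in the gas phase.
B: Now enthalpy, one rung further along.
A: The saddle point then stands at a 20.1 kcal/mol barrier in enthalpy above the reactant at its lowest located minimum at ωB97M-V/def2-TZVP//B3LYP-D3(BJ)/def2-SVP in the gas phase.
B: And free energy?
A: Here the step shows a 19.0 kcal/mol barrier in free energy (harmonic, 1 atm) above the reactant at its lowest located minimum at ωB97M-V/def2-TZVP//B3LYP-D3(BJ)/def2-SVP in the gas phase. As a shift, going from electronic energy to free energy (harmonic, 1 atm) at B3LYP-D3(BJ)/def2-SVP in the gas phase lowers the barrier, counted from the reactant at its lowest located minimum, by 2.8 kcal/mol.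
B: Low modes can be handled another way. Where does the number stand then?
A: The treatment after Grimme leaves the step with a 19.4 kcal/mol barrier in free energy (low modes after Grimme, 1 atm) above the reactant at its lowest located minimum at ωB97M-V/def2-TZVP//B3LYP-D3(BJ)/def2-SVP in the gas phase.
B: That leaves the standard state. Take the other one for each of the two free energies.
A: The harmonic treatment comes to a 19.0 kcal/mol barrier in free energy (harmonic, 1 M) above the reactant at its lowest located minimum at ωB97M-V/def2-TZVP//B3LYP-D3(BJ)/def2-SVP in the gas phase. The Grimme treatment comes to a 19.4 kcal/mol barrier in free energy (low modes after Grimme, 1 M) above the reactant at its lowest located minimum at ωB97M-V/def2-TZVP//B3LYP-D3(BJ)/def2-SVP in the gas phase.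
B: Each of those starts from the reactant at its lowest located minimum. Is there a second starting point?
A: Yes, the path has a minimum of its own at its reactant end. From that point the step shows a 21.8 kcal/mol barrier in electronic energy above the minimum at the reactant end of the path at ωB97M-V/def2-TZVP//B3LYP-D3(BJ)/def2-SVP in the gas phase.
B: Last question, then. Where does the step lead?
A: The step has a reaction energy of -31.7 kcal/mol in electronic energy between the minima at the two ends of the path at ωB97M-V/def2-TZVP//B3LYP-D3(BJ)/def2-SVP in the gas phase.
B: And with the method used for the geometries?
A: The step has a reaction energy of -35.3 kcal/mol in electronic energy between the minima at the two ends of the path at B3LYP-D3(BJ)/def2-SVP in the gas phase.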